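Two new bonds have to be made in `COC(=O)[C:2](C(C)=O)=[N+:5]=[N-:3].C/[CH:8]=[CH:7]\OC(F)(F)F>>COC(=O)[C@@:2]1(C(C)=O)[N:5]=[N:3][C@@H:7](OC(F)(F)F)[C@H:8]1C`: C2-C8 and N3-C7. No atom leaves, and every atom of both molecules stands in the product.

What do the two partners bring? C2 is the diazo carbon and carries the ester group and the acetyl group. It is joined to N5, which has the formal positive charge, and N5 is joined to the terminal N3, which has the formal negative charge. In the alkene, C8 carries a methyl group and C7 carries the trifluoromethoxy group, and the two groups are drawn on the same side of the double bond.

What becomes of these atoms? C2-N5 drops to a single bond. C8-C7 drops to a single bond. In the product, C2 is joined to N5, N5 to N3, N3 to C7, C7 to C8, and C8 back to C2. Both nitrogen atoms stay in the new ring, and C2 now carries four bonds to four different partners.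

The step drawn here, read from left to right, is a 1,3-dipolar cycloaddition of a diazo compound to an alkene.

At the saddle point the reacting atoms form a ring of five atoms. That saddle point and the minima on both sides were optimised at B3LYP-D3(BJ)/def2-SVP, and each further level is a single point on those geometries. How much does the barrier of this step depend on the level? Which way does each shift go? How high is the barrier at each level, and what reaction energy goes with it?

Here the level is B3LYP-D3(BJ)/def2-SVP in the gas phase, energies are told in electronic energy and a barrier is measured from the separated molecules, save where something else is named.

Start with the shifts, and with the level that keeps the basis set and takes another functional. In electronic energy in the gas phase, the change from B3LYP-D3(BJ)/def2-SVP to PBE0-D3(BJ)/def2-SVP//B3LYP-D3(BJ)/def2-SVP moves the barrier, counted from the separated molecules, by 0.6 kcal/mol: the two values count as about the same.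

Next comes a level that differs in both functional and basis set. In electronic energy in the gas phase, the change from B3LYP-D3(BJ)/def2-SVP to ωB97X-D/6-311+G(d,p)//B3LYP-D3(BJ)/def2-SVP raises the barrier, counted from the separated molecules, by 4.6 kcal/mol.

The remaining level keeps that functional and takes another basis set. In electronic energy in the gas phase, the change from B3LYP-D3(BJ)/def2-SVP to ωB97X-D/def2-TZVP//B3LYP-D3(BJ)/def2-SVP raises the barrier, counted from the separated molecules, by 7.7 kcal/mol.

How high, then, is the barrier itself? The geometry's own level assigns the step a barrier of 21.1 kcal/mol at B3LYP-D3(BJ)/def2-SVP in the gas phase, in electronic energy, above the separated molecules. The first single point gives a barrier of 20.5 kcal/mol at PBE0-D3(BJ)/def2-SVP//B3LYP-D3(BJ)/def2-SVP in the gas phase, in electronic energy, above the separated molecules. The second yields a barrier of 25.7 kcal/mol at ωB97X-D/6-311+G(d,p)//B3LYP-D3(BJ)/def2-SVP in the gas phase, in electronic energy, above the separated molecules. For the third, the calculation arrives at a barrier of 28.8 kcal/mol at ωB97X-D/def2-TZVP//B3LYP-D3(BJ)/def2-SVP in the gas phase, in electronic energy, above the separated molecules.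

What remains is the energy of the product against the two starting molecules, in the same order of levels. The geometry's own level assigns the step a -17.3 kcal/mol reaction energy at B3LYP-D3(BJ)/def2-SVP in the gas phase, in electronic energy, between the separate, relaxed molecules of the two sides. The first single point gives a -24.7 kcal/mol reaction energy at PBE0-D3(BJ)/def2-SVP//B3LYP-D3(BJ)/def2-SVP in the gas phase, in electronic energy, between the separate, relaxed molecules of the two sides. The second yields a -21.7 kcal/mol reaction energy at ωB97X-D/6-311+G(d,p)//B3LYP-D3(BJ)/def2-SVP in the gas phase, in electronic energy, between the separate, relaxed molecules of the two sides. For the third, the calculation arrives at a -18.3 kcal/mol reaction energy at ωB97X-D/def2-TZVP//B3LYP-D3(BJ)/def2-SVP in the gas phase, in electronic energy, between the separate, relaxed molecules of the two sides.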